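Look at `C/[C-:3]=C(\N)[N+:1](C)(N)[CH3:6]>>C[C:3](=C(N)[N:1](C)N)[CH3:6]` and read the groups off the drawing: what sits on the reacting atoms? N1 carries the methyl group C6, and C3, two atoms along the chain, carries a methyl group of its own. A carbon-carbon bond forms and a carbon-nitrogen bond breaks: this step and the other members of its class, steps that start from one molecule, taken from a public data set and computed anew, share this pattern of bonds. In the steps of one class the same bonds change and the same ones share an atom; the members have at most 10 non-hydrogen atoms.

Now take the reactant atom by atom. It is one overall neutral molecule with two formal charges, a plus on N1 and a minus on C3. How is N1 bonded? It has four bonds: to C6, to a second methyl group, to an amino group, and to the carbon that stands between N1 and C3. That middle carbon bears a further amino group and is joined to C3 by a double bond. And C3? Beside that double bond it has its methyl group and the negative charge. Which bonds change? C6-C3 forms and C6-N1 breaks, in the same step, and you can see that C6 is the one carbon that changes partners. What is new in the product? C3 now bears two methyl groups and no charge, while N1 has three bonds and no charge.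

Geometries from B3LYP-D3(BJ)/def2-SVP; on them electronic energies in the gas phase, barriers from the minimum at the reactant end of the path. +0.4 kcal/mol: by so much this step's barrier moves from B3LYP/def2-SVP, 40.3 kcal/mol, to B3LYP-D3(BJ)/def2-SVP, 40.7 kcal/mol. Among the 155 steps of its class computed alike the median move is +0.3 kcal/mol; between -0.3 kcal/mol and +0.8 kcal/mol lie eight of ten: this step lies inside that span. A small median move, +0.3 kcal/mol: the allowance is what to mind; for a next step of this class computed alike, add the class's median to its barrier at B3LYP/def2-SVP and allow 0.6 kcal/mol either way for the barrier at B3LYP-D3(BJ)/def2-SVP: it held in eight of ten or more of these steps. With nothing added this step's barriers at B3LYP/def2-SVP and at B3LYP-D3(BJ)/def2-SVP lie 0.4 kcal/mol apart; the sum with the median, 40.6 kcal/mol, is 0.1 kcal/mol off, within the allowance. This step belongs to the 155 steps counted.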